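How high is the barrier of the step `Br/[CH:2]=[CH:7]/[CH:8]=[CH2:4].O=C1C=CC(=O)[CH:6]=[C:1]1Br>>O=C1C=CC(=O)[C@@H:6]2[C@H:2](Br)[CH:7]=[CH:8][CH2:4][C@:1]12Br`, and how far does the number differ from level to level?

Two new bonds have to be made, C4-C1 and C2-C6. No bond breaks outright as drawn: C4-C8, C7-C2 and C1-C6 each drop to a single bond, and C8-C7 rises to a double bond. As drawn, from left to right, this step is a Diels-Alder reaction. In the open-chain partner, C2 carries a bromine and C4 is the unsubstituted end; in the ring partner, C1 carries the other bromine and C6 a hydrogen. The new ring of the product runs through C1, C6, C2, C7, C8 and C4, six atoms in all, and it shares C1-C6 with the ring that was already there.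

The saddle point and the minima on both sides were optimised at B3LYP-D3(BJ)/def2-SVP. At the saddle point the reacting atoms form a ring of six atoms, and the shape is endo: the rest of the dienophile's ring, the ring that holds C1 and C6, points towards C8 and C7. Every other level here is a single point on those geometries. What is the barrier at the level of the optimisation, and what energy does the reaction have there?

The level is B3LYP-D3(BJ)/def2-SVP in the gas phase and the energies are given in electronic energy, unless something else is named; a barrier is counted from the separated molecules. The calculation arrives at a barrier above the separated molecules, in electronic energy at B3LYP-D3(BJ)/def2-SVP in the gas phase that comes to 9.0 kcal/mol. The step comes with a reaction energy of -44.2 kcal/mol between the separate, relaxed molecules of the two sides, in electronic energy at B3LYP-D3(BJ)/def2-SVP in the gas phase.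

What happens when the functional stays and the basis set changes, with B3LYP-D3(BJ)/def2-TZVP? Single points on those geometries yield a barrier above the separated molecules, in electronic energy at B3LYP-D3(BJ)/def2-TZVP//B3LYP-D3(BJ)/def2-SVP in the gas phase that comes to 13.4 kcal/mol. For the two sides they give a reaction energy of -35.8 kcal/mol between the separate, relaxed molecules of the two sides, in electronic energy at B3LYP-D3(BJ)/def2-TZVP//B3LYP-D3(BJ)/def2-SVP in the gas phase. From B3LYP-D3(BJ)/def2-SVP to B3LYP-D3(BJ)/def2-TZVP//B3LYP-D3(BJ)/def2-SVP the barrier, counted from the separated molecules, rises by 4.4 kcal/mol; both barriers are in electronic energy in the gas phase.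

What happens when the basis set of the optimisation returns and the functional changes, with ωB97X-D/def2-SVP? Single points on the same geometries yield a barrier above the separated molecules, in electronic energy at ωB97X-D/def2-SVP//B3LYP-D3(BJ)/def2-SVP in the gas phase that comes to 14.2 kcal/mol. For the two sides they give a reaction energy of -49.4 kcal/mol between the separate, relaxed molecules of the two sides, in electronic energy at ωB97X-D/def2-SVP//B3LYP-D3(BJ)/def2-SVP in the gas phase. From B3LYP-D3(BJ)/def2-SVP to ωB97X-D/def2-SVP//B3LYP-D3(BJ)/def2-SVP the barrier, counted from the separated molecules, rises by 5.2 kcal/mol; both barriers are in electronic energy in the gas phase. Outside that comparison, ωB97M-V/def2-TZVP, which benchmarks usually find more accurate, gives this step a barrier of 15.8 kcal/mol and a reaction energy of -44.7 kcal/mol on the same geometries.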